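Take the drawing first, and ask which groups sit at the reacting atoms: `COC(=O)C[C:2]#[N+:7][S-:6].FC(F)[C:5]#[CH:3]>>COC(=O)C[c:2]1[n:7][s:6][c:5](C(F)F)[cH:3]1`. As drawn, from left to right, this step is a 1,3-dipolar cycloaddition of a nitrile sulfide to an alkyne. What do you find on the left? In the nitrile sulfide, C2 is triple-bonded to N7 and N7 is bonded to S6, with the formal positive charge on N7 and the formal negative charge on S6. C2 carries a methylene group, and that methylene group carries a methyl ester. And the alkyne? It is a terminal one: C3 bears one hydrogen, and C5 bears a difluoromethyl group. Which bonds must form? You need two: C2-C3 forms between the carbon on the methylene group and the alkyne carbon with the hydrogen, and S6-C5 forms between the sulfur and the carbon with the difluoromethyl group. What becomes of the two triple bonds? C2-N7 and C3-C5 both stand in the product as ring bonds. That ring has five atoms, C2, N7, S6, C5 and C3, and the product carries no formal charges. Each barrier stands above the separated molecules; a solvent model enters by single points alone, on the geometries optimised in the gas phase; the level is B3LYP-D3(BJ)/def2-SVP throughout, and the kind of energy is electronic. From the gas phase to a conductor-like polarizable continuum model of toluene this step's barrier goes from 2.5 kcal/mol to 4.6 kcal/mol; that makes a shift of +2.1 kcal/mol. Across the 413 steps counted in this class, the same change of medium shifts the barrier by +1.3 kcal/mol in the median, and by +1.0 kcal/mol to +2.0 kcal/mol in eight of ten; this step is one of the counted; it lies above that span. Turning to a further step of this class, add 1.3 kcal/mol to the value in the gas phase, and the result estimates that step's barrier in the conductor-like model of toluene; that estimate has a margin of 0.7 kcal/mol, the farthest that the span runs from its median; the margin is as wide as the shift scatters in the class and says nothing of a model's accuracy; more than half of the median shift is margin here (0.7 kcal/mol of 1.3 kcal/mol): the direction carries to a further step, the size much less so. For the step at hand, 2.5 kcal/mol plus 1.3 kcal/mol gives 3.8 kcal/mol, and the calculation in the conductor-like model of toluene has 4.6 kcal/mol; the gap, 0.8 kcal/mol, lies outside the margin; without the 1.3 kcal/mol of the rule the gap is 2.1 kcal/mol.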